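In `[BH3-:8][NH3+:5].COCC(C)(C)[CH:3]=[O:9]>>[BH2:8][NH2:5].COCC(C)(C)[CH2:3][OH:9]`, the bonds B8-H8 and H5-N5 break while H8-C3 and H5-O9 form, with H8 passing from boron to the carbonyl carbon and H5 passing from nitrogen to the carbonyl oxygen. One reactant is ammonia borane, in which a single bond joins B8 and N5. B8 bears three hydrogens and a formal negative charge, and N5 bears three hydrogens and a formal positive charge. The other reactant is an aldehyde, with C3 as its formyl carbon, double-bonded to O9 and bearing one hydrogen. The third bond of C3 runs to a saturated carbon that carries two methyl groups and a methoxymethyl group, and this neighbouring carbon bears no hydrogen. In the alcohol that forms, C3 is a methylene carbon bearing the former H8, C3-O9 drops to a single bond, and O9 bears the former H5 as part of a hydroxyl group. In the other product, B8 and N5 bear two hydrogens each and no formal charge.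

The numbers of 41 reactions of our own computing, each, as drawn, a transfer of two hydrogens from an amine borane to a carbonyl group, stand together on a card (a summary in numbers, counted over reactions of one class) of this reaction's class; all of them pair ammonia borane with an aldehyde whose formyl group stands on a saturated carbon, or a ketone, or an amine borane with formaldehyde, an aldehyde whose formyl group stands on a saturated carbon, or a ketone; in all they have 8 to 11 non-hydrogen atoms. Energies are electronic energies at ωB97M-V/def2-TZVP//B3LYP-D3(BJ)/def2-SVP in the gas phase; a barrier counts from the separated molecules. The card's median barrier is 3.4 kcal/mol, and eight of ten of its barriers lie between 1.3 kcal/mol and 7.8 kcal/mol. The card checks itself: one member is left out and estimated by the median of the rest, and so each in turn; the mean miss is 2.3 kcal/mol, and for 46% of the members the estimate comes within two kcal/mol. This reaction's own estimate, made without it, is 3.6 kcal/mol. The calculation on this reaction itself puts the barrier at 3.4 kcal/mol. This barrier lies inside the span in which eight of ten of the card's barriers lie. The estimate missed by 0.2 kcal/mol, too high; that is smaller than the card's mean error of 2.3 kcal/mol. At the saddle point, H5-O9: between 1.31 Å and 1.44 Å in eight of ten of the card's reactions, 1.39 Å by the card's estimate, 1.37 Å in the calculation; H8-C3: between 1.37 Å and 1.42 Å in eight of ten of the card's reactions, 1.40 Å by the card's estimate, 1.42 Å in the calculation; H5-N5: between 1.11 Å and 1.18 Å in eight of ten of the card's reactions, 1.13 Å by the card's estimate, 1.14 Å in the calculation; B8-H8: between 1.35 Å and 1.38 Å in eight of ten of the card's reactions, 1.36 Å by the card's estimate, 1.36 Å in the calculation.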